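In the reaction `C/[N:2]=[C:5](\c1cccnc1)[O:4][c:1]1ccccc1>>C[N:2]([C:5](c1cccnc1)=[O:4])[c:1]1ccccc1`, C1-N2 forms and C1-O4 breaks. As drawn, from left to right, this step is a Chapman rearrangement.

On the left stands a neutral imidate. Its central carbon, C5, has three partners: a pyridine ring, attached through a ring carbon that lies meta to the ring nitrogen; the oxygen O4, by a single bond; and the nitrogen N2, by a double bond. Beyond C5, N2 bears one methyl group. O4 links C5 to C1, a carbon of an unsubstituted phenyl ring, and C1 carries no hydrogen. The reacting atoms thus form an open chain, C1, O4, C5, N2, and three bonds separate C1 from N2.

On the right stands a neutral amide, an isomer of the imidate. C5 is now the carbonyl carbon and O4 the carbonyl oxygen, with C5 as its only partner. N2 has three partners: C5, the methyl group and C1.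

C1-N2 is the new bond on the product side, and it joins the phenyl ring directly to the nitrogen. C1-O4 is lost, as C1 passes from O4 to N2. O4-C5 rises to a double bond, and C5-N2 drops to a single bond.

Electronic energies in the gas phase are used throughout; reaction energies are differences between the reactant and the product, each at its lowest located minimum; both levels are run on one set of geometries, from B3LYP-D3(BJ)/def2-SVP. The reaction energy of this step is -22.3 kcal/mol at B3LYP-D3(BJ)/def2-SVP, -20.9 kcal/mol at B3LYP-D3(BJ)/def2-TZVP; the shift is +1.4 kcal/mol. In this class, with 151 steps counted, the median shift is +1.0 kcal/mol, with eight of ten between +0.2 kcal/mol and +1.6 kcal/mol; this step is among those counted and lies inside that span. Given a further step of the class, add 1.0 kcal/mol to the value at B3LYP-D3(BJ)/def2-SVP, and the result estimates that step's reaction energy at B3LYP-D3(BJ)/def2-TZVP, usually to within 0.8 kcal/mol, that span's farthest reach from its median; it is the shift's spread that the margin measures: how near either level comes to the true value is another matter. This step by the rule: -22.3 kcal/mol plus 1.0 kcal/mol comes to -21.3 kcal/mol; at B3LYP-D3(BJ)/def2-TZVP the calculation gives -20.9 kcal/mol, 0.4 kcal/mol away, inside the margin.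

How often such an estimate holds was counted on some computed cases of the class; for further cases it may hold less often.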